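What can be read off the drawings before any energy is known? In `COC(=O)[N-:4][N+:9](C)=[CH2:5]` the nitrogen N4 bears a formal negative charge and a methyl ester group, N9 bears a formal positive charge and a methyl group, and C5 is a methylene end with nothing but hydrogens on it. In `CC[C:3]#[C:6]C` C3 carries an ethyl group and C6 a methyl group. The bond C5-C6 forms and the bond N4-C3 forms. C5-N9 drops to a single bond, and C3-C6 drops from a triple to a double bond. The product `CCC1=C(C)CN(C)N1C(=O)OC` is neutral and has a five-membered ring.

How high should the climb be? The forecaster reasoned that the ester group on N4 would spread the negative charge and make the dipole somewhat slower to react. It thought that the open methylene end would attack the alkyne readily. The forecaster judged the alkyl groups on the alkyne to be electronically neutral, and it expected them to add some cost at both new bonds. A charge-separated, high-energy dipole should still give a fairly low barrier, in the forecaster's view. For the reaction energy the forecaster argued that two sigma bonds would replace two pi bonds and that the charge separation would be quenched, while it expected the ester conjugation to be only partly kept.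

What has to be fixed before a number means anything? The convention: barriers are counted from the separated molecules; unless something else is named they are given in electronic energy, in the gas phase, at ωB97M-V/def2-TZVP//B3LYP-D3(BJ)/def2-SVP. For this saddle point the calculation finds a barrier in electronic energy above the separated molecules at ωB97M-V/def2-TZVP//B3LYP-D3(BJ)/def2-SVP in the gas phase that comes to 8.8 kcal/mol. On the height of the climb, the blind forecast of 16.0 kcal/mol for the barrier in electronic energy above the separated molecules at ωB97M-V/def2-TZVP//B3LYP-D3(BJ)/def2-SVP in the gas phase came out 7.2 kcal/mol too high. Across the step as a whole the computed result is a reaction energy of -65.6 kcal/mol in electronic energy between the separate, relaxed molecules of the two sides at ωB97M-V/def2-TZVP//B3LYP-D3(BJ)/def2-SVP in the gas phase. The blind forecast of -45.0 kcal/mol for the reaction energy in electronic energy between the separate, relaxed molecules of the two sides at ωB97M-V/def2-TZVP//B3LYP-D3(BJ)/def2-SVP in the gas phase came out 20.6 kcal/mol too high.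

Which numbers does the same saddle point carry at other levels? Side by side, on the geometries optimised at B3LYP-D3(BJ)/def2-SVP, the saddle point's and those of the minima on both sides, the barrier in electronic energy above the separated molecules in the gas phase comes to 3.6 kcal/mol at B3LYP-D3(BJ)/def2-SVP, 3.3 kcal/mol at B3LYP-D3(BJ)/6-31G(d), 8.1 kcal/mol at B3LYP-D3(BJ)/def2-TZVP and 8.8 kcal/mol at ωB97M-V/def2-TZVP. For one change of basis, set against B3LYP-D3(BJ)/def2-SVP, B3LYP-D3(BJ)/6-31G(d)//B3LYP-D3(BJ)/def2-SVP moves the barrier, counted from the separated molecules, by 0.3 kcal/mol, which counts as about the same, both in electronic energy in the gas phase. For the other, set against B3LYP-D3(BJ)/def2-SVP, B3LYP-D3(BJ)/def2-TZVP//B3LYP-D3(BJ)/def2-SVP raises the barrier, counted from the separated molecules, by 4.5 kcal/mol, both in electronic energy in the gas phase.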